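Question: which bonds have to be made and broken, named by their atom labels, in `C[C:7]1=[CH:2][CH2:9][CH:5]=[C:4](c2ccc([N+](=O)[O-])cc2)[CH2:1]1>>C[c:7]1[cH:2][cH:9][cH:5][c:4](-c2ccc([N+](=O)[O-])cc2)[cH:1]1.[H][H]`?

The step drawn here, read from left to right, is a loss of dihydrogen from a cyclohexa-1,4-diene to an arene.

H9-H1 is the one bond to be made, and H9-C9 and C1-H1 are the two bonds to be broken. H9 leaves C9, H1 leaves C1, and the two hydrogens end up joined to each other as `[H][H]`. The molecule on the left is `C[C:7]1=[CH:2][CH2:9][CH:5]=[C:4](c2ccc([N+](=O)[O-])cc2)[CH2:1]1`, a six-membered carbon ring with two double bonds, C2-C7 and C4-C5, and two ring methylene carbons, C9 and C1. C9 carries H9 and a second hydrogen, and its ring neighbours are C2 and C5, each of which bears one hydrogen. C1 carries H1 and a second hydrogen, and its ring neighbours are C7 and C4. C7 bears a methyl group, and C4 bears a phenyl ring with a nitro group in the para position of that ring. C9 and C1 are opposite ring positions, joined through C2 and C7 on one side and through C5 and C4 on the other. The main product on the right is `C[c:7]1[cH:2][cH:9][cH:5][c:4](-c2ccc([N+](=O)[O-])cc2)[cH:1]1`, whose benzene ring is made of the same six labelled carbons, with one hydrogen left on each of C9 and C1. The methyl group on C7 and the nitrophenyl group on C4 stand meta to each other in this ring, with C1 between them. C9-C2, C9-C5, C7-C1 and C1-C4 gain double-bond character, and C2-C7 and C4-C5, the double bonds of the left side, are drawn alike with those four as ring bonds of the arene.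

Electronic energies in the gas phase are used throughout; one set of geometries, optimised at B3LYP-D3(BJ)/def2-SVP, serves both levels; a reaction energy is the difference between the separate, relaxed molecules of the two sides. At B3LYP-D3(BJ)/def2-SVP this step's reaction energy is -0.1 kcal/mol; at ωB97M-V/def2-TZVP it is 2.2 kcal/mol: a shift of +2.3 kcal/mol; the reaction energy's sign turns between the two levels. For this class (117 counted steps), the shift has its median at +2.7 kcal/mol; +2.3 kcal/mol to +3.5 kcal/mol holds eight of ten; this step is among those counted and lies at the lower end of that span. As to a further step of the class, add 2.7 kcal/mol to the value at B3LYP-D3(BJ)/def2-SVP, and the result estimates that step's reaction energy at ωB97M-V/def2-TZVP, with a margin of 0.8 kcal/mol (how far that span reaches from its median); such a margin covers the move from one level to the other and says nothing of the error left at the second. This step by the rule: -0.1 kcal/mol plus 2.7 kcal/mol comes to 2.6 kcal/mol; the value computed at ωB97M-V/def2-TZVP is 2.2 kcal/mol; the two values lie 0.4 kcal/mol apart, inside the margin.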